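`C[C@@H:2]1[CH:1]=[C:3](c2ccoc2)[CH2:7][C:5]1=[O:8]`

Start with the ketone as drawn, and with what sits around its carbonyl carbon. C5 carries the oxygen O8 and has a ring carbon on each side. On one side stands C2, which bears a methyl group and one hydrogen. On the other side stands C7, a plain methylene. Next door to C7 is C3, which bears the furyl group, and C3 is double-bonded to C1, which links back to C2. The ring of the ketone has five atoms. The two carbons that hold C5 in the ring are not alike: one has the methyl group on it, and the other has only hydrogens and stands one atom away from the furyl group.

The step to think through is `C[C@@H:2]1[CH:1]=[C:3](c2ccoc2)[CH2:7][C:5]1=[O:8]>>C/[CH:2]=[CH:1]\[C:3](c1ccoc1)=[CH2:7].[C-:5]#[O+:8]`. As drawn, from left to right, this step is a cheletropic loss of carbon monoxide from a cyclic ketone to a diene.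

Reading the two sides against each other, C2-C5 breaks and C7-C5 breaks, and C5 leaves the ring with O8 still on it. In the fragment left behind, C2-C1 rises to a double bond, C3-C7 rises to a double bond and C1-C3 drops to a single bond, while in the departing carbon monoxide C5-O8 rises to a triple bond. The methyl group stays on C2, the furyl group stays on C3, and C7 ends as the methylene at one end of the diene `C=C(/C=C\C)c1ccoc1`. No bond of the furan ring takes part.

What can be reasoned from these drawings alone? The forecaster reasoned that there should be a single transition state and no intermediate, because the two cleavages feed the same reorganisation of the electrons. The forecaster argued that two strong carbon-carbon bonds must be stretched before the diene and the triple bond are in place. The forecaster expected the furyl group on C3 and the methyl group on C2 to bring the barrier down somewhat. The forecaster reasoned that a carbon bearing a methyl group should tolerate a partly broken bond better than a methylene. It expected C2-C5 to stretch sooner and further than C7-C5. The forecaster judged the two ends of the step to be close in energy, so it expected a central transition state.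

Now for the calculation, and first its ground rules: unless something else is named, an energy here is an electronic energy at B3LYP-D3(BJ)/def2-SVP in the gas phase, and a barrier is counted from the minimum at the reactant end of the path. The bond orders are of Wiberg's kind, in the IAO basis and the charges are IAO charges.

Follow the molecule up the path and watch the two bonds that hold C5 in the ring: at 51% of the stretch of the path in which the bonds change the electronic energy at B3LYP-D3(BJ)/def2-SVP in the gas phase is 57.7 kcal/mol above the minimum at the reactant end of the path, with C2-C5 at 2.11 Å (bond order 0.42), C7-C5 at 2.12 Å (0.44). Where along the stretch does the top of the climb sit? The transition state comes at 54% of the stretch of the path in which the bonds change. The blind forecast that the transition state would be central does not hold: judged by how far the bond changes have come, the transition state is late.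

How high is that top? The calculation gives a barrier of 57.9 kcal/mol in electronic energy above the minimum at the reactant end of the path at B3LYP-D3(BJ)/def2-SVP in the gas phase. Beside it stands a barrier of 60.8 kcal/mol in electronic energy above the minimum at the reactant end of the path at ωB97M-V/def2-TZVP//B3LYP-D3(BJ)/def2-SVP in the gas phase. For the height of the barrier, the blind forecast of 47.0 kcal/mol for the barrier in electronic energy above the minimum at the reactant end of the path at B3LYP-D3(BJ)/def2-SVP in the gas phase came out 10.9 kcal/mol too low. As for the shape of the path, the blind forecast that the path would run in one stage holds: the path has a single stage.

That leaves the two bonds on C5. Do C2-C5 and C7-C5 go one after the other, or side by side? C2-C5 is half changed at 47% of the stretch of the path in which the bonds change, and C7-C5 is half changed at 48% of that stretch. C2-C5 and C7-C5 are about equally far along at the transition state. Now the sequence: the blind forecast that C2-C5 would change before C7-C5 along the path does not hold: along the path C2-C5 and C7-C5 change together.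

Beyond the saddle point, the same two bonds on C5 are the ones to read again: at 75% of the stretch of the path in which the bonds change the electronic energy at B3LYP-D3(BJ)/def2-SVP in the gas phase is 52.8 kcal/mol above the minimum at the reactant end of the path, with C2-C5 at 2.38 Å (bond order 0.15), C7-C5 at 2.37 Å (0.17). At 75% of that stretch the path is not yet at its end: the energy there lies 20.5 kcal/mol above the minimum at the product end of the path. The step carries a reaction energy of 32.3 kcal/mol in electronic energy between the minima at the two ends of the path at B3LYP-D3(BJ)/def2-SVP in the gas phase. At this level, the step is further uphill than the forecaster expected when it judged the two ends to be close in energy. This step's reaction energy is better taken from ωB97M-V/def2-TZVP, which on the same geometries gives +27.7 kcal/mol.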